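Notes to self on this step. The forecaster had the structures, the bonds that change, the level, the medium and the question, and it had no number from the calculation. The reaction as drawn: `CC(=O)[CH:2]=[N+:9]=[N-:4].C[C:7](C1OCCO1)=[CH2:1]>>CC(=O)[C@@H:2]1[N:9]=[N:4][CH2:1][C@:7]1(C)C1OCCO1`. The step drawn here, read from left to right, is a 1,3-dipolar cycloaddition of a diazo compound to an alkene. Partner A is `CC(=O)[CH:2]=[N+:9]=[N-:4]`, which bears C2, N4 and N9, and partner B is `[CH2:1]=[C:7](C)C1OCCO1`, which bears C1 and C7.

Reading the drawing first. C2 carries the acetyl group and one hydrogen, and it is bonded to N9, which is bonded to the terminal nitrogen N4. C7 carries a methyl group and a dioxolane ring, and it is double-bonded to the methylene carbon C1. Two bonds must form, C2-C7 and N4-C1, so C2, N9, N4, C1 and C7 close into a five-membered ring. C7-C1 drops to a single bond, and so does C2-N9.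

The forecaster reasoned that the acetyl group on C2 pulled electron density out of the dipole and made C2 a weaker nucleophile. It thought that neither the methyl group nor the acetal ring on C7 was a strong acceptor. It judged the electronic match between the partners to be only moderate. The disubstituted alkene should add to the cost of the climb, and the forecaster expected a further entropic cost from joining two molecules. The forecaster inferred its barrier in free energy from these points. For the lengths, the forecaster expected N4-C1 to be the more advanced bond because it would join the terminal nitrogen to the methylene carbon. It expected C2-C7 to stay longer at the saddle point because C7 would have to pyramidalize on becoming quaternary. The forecaster expected neither an unusually early nor an unusually late transition state, and it concluded that the transition state would be central.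

Now the saddle point itself. The reacting atoms form a ring of five atoms there, and on this path the acetyl carbonyl group is s-trans to the reacting C2-N9 double bond. The optimised structure has C2-C7 measuring 2.28 Å at the transition state. The forecast of 2.35 Å for C2-C7 turned out 0.07 Å too long, which counts as a hit. The other forming bond comes in as N4-C1 measuring 2.13 Å. The forecast of 2.15 Å for N4-C1 turned out 0.02 Å too long, which counts as a hit. In the product the ring has C2-C7 measuring 1.56 Å at the product end of the path and N4-C1 measuring 1.48 Å.

Next, the electronic picture of the same point, where bond orders are Wiberg bond orders in the IAO basis and charges are IAO charges, at B3LYP-D3(BJ)/def2-SVP. The saddle point carries C2-C7 with a bond order of 0.33 at the transition state and N4-C1 with a bond order of 0.38. Among the bonds present in the partners, the calculation has C2-N9 with a bond order of 1.22, C7-C1 with a bond order of 1.51 and N9-N4 with a bond order of 2.26. On the diazo carbon, the partners start with a charge of -0.27 e on C2 at the reactant end of the path, and the saddle point has a charge of -0.18 e on C2 at the transition state. Progress along the path comes next. C2-C7 has covered 35% of the way to its product bond order, and N4-C1 has covered 38% of the way to its product bond order. The two forming bonds have made 36% of their change in bond order on average, with a synchronicity of 0.96 at the transition state. N4-C1 and C2-C7 are about equally far along at the transition state. The path runs in one stage. The blind forecast that the transition state would be central does not hold: this is an early transition state.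

Then the energy. Unless the sentence names something else, read every energy as free energy (harmonic, 1 atm) at ωB97M-V/def2-TZVP on geometries from B3LYP-D3(BJ)/def2-SVP in the gas phase and every barrier as measured from the complex of the two partners. Over the whole step the calculation has a reaction energy that comes to -20.0 kcal/mol in free energy (harmonic, 1 atm) between the minima at the two ends of the path at ωB97M-V/def2-TZVP//B3LYP-D3(BJ)/def2-SVP in the gas phase. On the frontier orbitals, the gap from the HOMO of partner B to the LUMO of partner A at B3LYP-D3(BJ)/def2-SVP, 4.7 eV, is smaller than the gap from the HOMO of partner A to the LUMO of partner B at B3LYP-D3(BJ)/def2-SVP, 7.2 eV. Turning to distortion, the electronic distortion energy of partner A at B3LYP-D3(BJ)/def2-SVP in the gas phase, 24.9 kcal/mol, is larger than that of partner B, 11.7 kcal/mol. Continuum solvent enters next. At B3LYP-D3(BJ)/def2-SVP, in electronic energy, the SMD (solvation model based on density) continuum model of toluene in place of the gas phase raises the barrier, counted from the separated molecules, by 1.2 kcal/mol. At B3LYP-D3(BJ)/def2-SVP, in electronic energy, the SMD (solvation model based on density) continuum model of acetonitrile in place of the gas phase raises the barrier, counted from the separated molecules, by 1.7 kcal/mol.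

Now the climb in free energy, level by level. Keeping the structures of the saddle point and of the minima on both sides as B3LYP-D3(BJ)/def2-SVP gave them, the barrier in free energy (harmonic, 1 atm) above the complex of the two partners in the gas phase is 25.6 kcal/mol at B3LYP-D3(BJ)/def2-SVP, 27.6 kcal/mol at B3LYP-D3(BJ)/def2-TZVP, 28.5 kcal/mol at ωB97X-D/def2-SVP, 30.8 kcal/mol at ωB97X-D/def2-TZVP and 28.7 kcal/mol at ωB97M-V/def2-TZVP. The blind forecast of 27.0 kcal/mol for the barrier in free energy (harmonic, 1 atm) above the complex of the two partners at ωB97M-V/def2-TZVP//B3LYP-D3(BJ)/def2-SVP in the gas phase turned out 1.7 kcal/mol too low, which counts as a hit.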